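Which bonds have to be made and broken, named by their atom labels, in `C[C:7](C[C:8](N)([OH:6])[CH3:2])=[O:9]>>C[C:7](C[C:8](N)=[O:6])([OH:9])[CH3:2]`? Sorted by what happens to the bonds, this step stands with steps that start from one molecule, from two public data sets, recomputed alike, in which likewise a carbon-carbon bond forms, a hydrogen-oxygen bond forms, a carbon-carbon bond breaks, a hydrogen-oxygen bond breaks, a carbon-oxygen single bond becomes a double bond and a carbon-oxygen double bond becomes a single bond. Of a structure only the changing bonds, and which of them have an atom in common, decide on membership; 10 non-hydrogen atoms is the largest member's size.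

C8-C2 breaks and C2-C7 forms: the methyl group C2 passes from C8 to C7. O6-H6 breaks and O9-H6 forms: H6 passes from one oxygen to the other. C8-O6 rises to a double bond, and C7-O9 drops to a single bond.

What does the reactant carry at these atoms? It is an open chain of five carbon atoms. C7 is a ketone carbon, double-bonded to O9 and bearing a methyl group. A methylene group links C7 to C8. C8 bears an amino group, the hydroxyl oxygen O6 with H6 on it, and the methyl group C2.

Which atoms make up the ring at the saddle point? The reacting atoms there form a ring of six atoms: C2, C7, O9, H6, O6 and C8.

What is new in the product? C7 is now a tertiary alcohol carbon, with two methyl groups and the hydroxyl oxygen O9. C8 is now an amide carbon, double-bonded to O6 and still bearing the amino group.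

Barriers from the minimum at the reactant end of the path, in electronic energy, in the gas phase, on geometries optimised at B3LYP-D3(BJ)/def2-SVP. This step's barrier reads 52.5 kcal/mol at B3LYP-D3(BJ)/def2-SVP and 59.4 kcal/mol at ωB97M-V/def2-TZVP, a move by +6.9 kcal/mol. That move has a median of +4.3 kcal/mol in its class (178 steps computed alike) and runs from +1.9 kcal/mol to +7.0 kcal/mol in eight of ten: this step lies inside that span. Take the barrier at B3LYP-D3(BJ)/def2-SVP of a next step computed alike and add the median of its class; the barrier at ωB97M-V/def2-TZVP should lie within 2.7 kcal/mol of that: it held in eight of ten or more of these steps. Taken as it is, this step's barrier at B3LYP-D3(BJ)/def2-SVP misses the one at ωB97M-V/def2-TZVP by 6.9 kcal/mol; with the median added the sum reads 56.8 kcal/mol and misses by 2.6 kcal/mol: within the allowance. This step belongs to the 178 steps counted.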